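`CS[C:8](=[S:1])[O:3][CH2:9]/[CH:5]=[CH:6]/CC#N`

Six atoms make up the ring in which the bonds change: S1, C8, O3, C9, C5 and C6. What exactly are they joined to, at each end of the step? The step as drawn is `CS[C:8](=[S:1])[O:3][CH2:9]/[CH:5]=[CH:6]/CC#N>>CS[C:8]([S:1][C@H:6](CC#N)[CH:5]=[CH2:9])=[O:3]`.

The step drawn here, read from left to right, is a [3,3] rearrangement of an O-allylic thiono compound to the S-allylic thiolo compound, drawn as one step.

Read the left side around the ring. S1 is double-bonded to C8, C8 is single-bonded to O3, O3 is bonded to the methylene carbon C9, C9 is bonded to C5, and C5 is double-bonded to C6. The ring stays open between C6 and S1. Outside the ring, C8 carries a second sulfur with its methyl group, and C6 carries a methylene group bearing the cyano group. On the right side, S1-C6 forms and O3-C9 breaks. C8-O3 rises to a double bond, and S1-C8 drops to a single bond. C9-C5 rises to a double bond, and C5-C6 drops to a single bond.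

What has to be known next? How long are the two bonds in play at the saddle point, and which of them has come further? Does the ring's oxygen or its sulfur take on charge on the way there?

At the saddle point, the six atoms lie roughly as in the chair form of cyclohexane. The optimised structure has 2.60 Å for S1-C6 and 1.94 Å for O3-C9 at the transition state. Those lengths need their end points: the path starts with an O3-C9 distance of 1.44 Å at the reactant end of the path and closes with an S1-C6 distance of 1.85 Å at the product end of the path.

To ask how far each bond has come, a scale is needed: the charges are IAO charges and the bond orders are of Wiberg's kind, in the IAO basis, at B3LYP-D3(BJ)/def2-SVP. On that scale, O3-C9 has covered 57% of the way to its product bond order at the transition state, and S1-C6 has covered 30% of the way to its product bond order. At the transition state, O3-C9 is further along than S1-C6. Where does that place the saddle point between the two ends? The two forming and breaking bonds have made 43% of their change in bond order on average at the transition state, and the transition state is central. Is there a pause anywhere along the way? Along the path the bonds change in one stage.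

What of the other ring bonds? Around C8, the saddle point has a C8-O3 bond order of 1.44 at the transition state and an S1-C8 bond order of 1.36. Along the carbon chain, it has a C9-C5 bond order of 1.38 and a C5-C6 bond order of 1.53.

Now the charges. The calculation has O3 with a charge of -0.30 e at the reactant end of the path and O3 with a charge of -0.39 e at the transition state. For the sulfur, it has S1 with a charge of -0.20 e at the reactant end of the path and S1 with a charge of -0.18 e at the transition state.

How high is the climb to this saddle point, and how much does the answer depend on the method? What follows is free energy (harmonic, 1 M) at ωB97M-V/def2-TZVP on geometries from B3LYP-D3(BJ)/def2-SVP in the gas phase, with each barrier counted from the reactant at its lowest located minimum, wherever nothing else is named. In the calculation, with the saddle point and the minima on both sides kept as optimised at B3LYP-D3(BJ)/def2-SVP, the barrier in free energy (harmonic, 1 M) above the reactant at its lowest located minimum in the gas phase comes to 25.4 kcal/mol at B3LYP-D3(BJ)/def2-SVP, 32.2 kcal/mol at M06-2X/6-31G(d), 28.7 kcal/mol at PBE0-D3(BJ)/def2-SVP, 27.6 kcal/mol at PBE0-D3(BJ)/def2-TZVP and 30.7 kcal/mol at ωB97M-V/def2-TZVP.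

Does a polar continuum change the height? At B3LYP-D3(BJ)/def2-SVP, in electronic energy, the SMD (solvation model based on density) continuum model of acetonitrile in place of the gas phase lowers the barrier, counted from the reactant at its lowest located minimum, by 1.8 kcal/mol.

And where does the step end? The step closes with a reaction energy that comes to -13.1 kcal/mol in free energy (harmonic, 1 M) between the reactant and the product, each at its lowest located minimum at ωB97M-V/def2-TZVP//B3LYP-D3(BJ)/def2-SVP in the gas phase.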